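Let me start with the drawing: `O=[c:4]1[o:3][n:2][c:7](-[c:1]2cccc(C3CCC3)c2)[o:8]1>>O=[C:4]=[O:3].c1cc(C2CCC2)c[c:1]([N:2]=[C:7]=[O:8])c1`. C7 carries the aryl ring through C1, and that ring has a cyclobutyl group meta to C1. C7 also holds N2 and O8. N2 is bonded to O3. C4 is the carbonyl carbon, joined to O3 and O8. The reactant's ring has five atoms.

Now I read off the changes. C1-N2 forms. C1-C7 breaks. N2-O3 breaks. C4-O8 breaks. C7-O8 rises to a double bond. O3-C4 rises to a double bond. So the aryl ring ends up on N2, and C4 leaves with its two oxygens. The step drawn here, read from left to right, is a loss of carbon dioxide from a dioxazolone to an isocyanate (the Lossen type).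

I fix the structures next. The saddle point and the minima on both sides come from an optimisation at B3LYP-D3(BJ)/def2-SVP, and every other level is a single point on those structures. Three questions are open. How high is the saddle point above the reactant? What does each level give for that barrier? What is the reaction energy at each level?

What follows is electronic energy at B3LYP-D3(BJ)/def2-SVP in the gas phase wherever nothing else is named, with each barrier counted from the reactant at its lowest located minimum. I take the barrier level by level. Keeping the structures of the saddle point and of the minima on both sides as B3LYP-D3(BJ)/def2-SVP gave them, the barrier in electronic energy above the reactant at its lowest located minimum in the gas phase is 42.2 kcal/mol at B3LYP-D3(BJ)/def2-SVP, 41.3 kcal/mol at B3LYP/6-31G(d), 37.7 kcal/mol at B3LYP-D3(BJ)/def2-TZVP, 47.1 kcal/mol at M06-2X/6-311+G(d,p), 49.6 kcal/mol at PBE0-D3(BJ)/def2-SVP and 43.2 kcal/mol at ωB97X-D/6-311+G(d,p).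

Now the two ends of the step, taken as separate molecules. I begin with a reaction energy in electronic energy between the separate, relaxed molecules of the two sides at B3LYP-D3(BJ)/def2-SVP in the gas phase that comes to -40.6 kcal/mol. Next stands a reaction energy in electronic energy between the separate, relaxed molecules of the two sides at B3LYP/6-31G(d)//B3LYP-D3(BJ)/def2-SVP in the gas phase that comes to -39.0 kcal/mol. Then I note a reaction energy in electronic energy between the separate, relaxed molecules of the two sides at B3LYP-D3(BJ)/def2-TZVP//B3LYP-D3(BJ)/def2-SVP in the gas phase that comes to -44.4 kcal/mol. I move on to a reaction energy in electronic energy between the separate, relaxed molecules of the two sides at M06-2X/6-311+G(d,p)//B3LYP-D3(BJ)/def2-SVP in the gas phase that comes to -41.2 kcal/mol. I write down a reaction energy in electronic energy between the separate, relaxed molecules of the two sides at PBE0-D3(BJ)/def2-SVP//B3LYP-D3(BJ)/def2-SVP in the gas phase that comes to -35.3 kcal/mol. I close this list with a reaction energy in electronic energy between the separate, relaxed molecules of the two sides at ωB97X-D/6-311+G(d,p)//B3LYP-D3(BJ)/def2-SVP in the gas phase that comes to -43.9 kcal/mol.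

Back to the barrier. I set the levels against the one that produced the structures, in the same order as above. To start, set against B3LYP-D3(BJ)/def2-SVP, B3LYP/6-31G(d)//B3LYP-D3(BJ)/def2-SVP moves the barrier, counted from the reactant at its lowest located minimum, by 0.9 kcal/mol, which counts as about the same, both in electronic energy in the gas phase. Next, set against B3LYP-D3(BJ)/def2-SVP, B3LYP-D3(BJ)/def2-TZVP//B3LYP-D3(BJ)/def2-SVP lowers the barrier, counted from the reactant at its lowest located minimum, by 4.5 kcal/mol, both in electronic energy in the gas phase. Then, set against B3LYP-D3(BJ)/def2-SVP, M06-2X/6-311+G(d,p)//B3LYP-D3(BJ)/def2-SVP raises the barrier, counted from the reactant at its lowest located minimum, by 4.9 kcal/mol, both in electronic energy in the gas phase. Finally, set against B3LYP-D3(BJ)/def2-SVP, PBE0-D3(BJ)/def2-SVP//B3LYP-D3(BJ)/def2-SVP raises the barrier, counted from the reactant at its lowest located minimum, by 7.4 kcal/mol, both in electronic energy in the gas phase.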